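Start at the reactant end of the path, with the molecule as drawn, `N#CCC[C:6](CCC#N)=[O+:7][O-:2]`, before any bond has started to change. I read it the way I read any substrate on a whiteboard: what is attached to what. The carbon C6 holds two identical arms, each made of two methylene groups and capped by a cyano group. C6 is also double-bonded to O7, and O7 carries a formal positive charge. O7 is joined in turn to O2, which carries a formal negative charge. The arms are the same on both sides of C6, so there is only one kind of arm to keep track of.

The whole change, with the reacting atoms labelled, is `N#CCC[C:6](CCC#N)=[O+:7][O-:2]>>N#CCC[C:6]1(CCC#N)[O:7][O:2]1`. As drawn, from left to right, this step is a closure of a carbonyl oxide to a dioxirane.

The molecule on the right holds a three-membered ring. Its ring atoms are C6, O7 and O2, and the formal charges are gone. The bookkeeping from the drawing is this: C6-O2 forms, and C6-O7 drops to a single bond. The link between the two oxygens stands on both sides of the arrow, and the two arms are untouched as drawn.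

That much the drawing gives. What it leaves open is where the saddle point sits, how high it stands, and how the energy runs as the ring closes. Those are matters for the calculation.

A word on the numbers: what follows is electronic energy at B3LYP-D3(BJ)/def2-SVP in the gas phase wherever nothing else is named, with each barrier counted from the minimum at the reactant end of the path. In the same way, the bond orders are of Wiberg's kind, in the IAO basis.

Where does the transition state lie? The transition state comes at 0% of the stretch of the path in which the bonds change. Is that an early or a late transition state? Judged by how far the bond change has come at the transition state, 5% (under 40% early, over 60% late), the transition state is early; the per cent of the stretch says where it lies on the way, which is another measure. How high does it stand? The calculation gives a barrier of 23.1 kcal/mol in electronic energy above the minimum at the reactant end of the path at B3LYP-D3(BJ)/def2-SVP in the gas phase, and next to it stands a barrier of 19.6 kcal/mol in electronic energy above the minimum at the reactant end of the path at ωB97M-V/def2-TZVP//B3LYP-D3(BJ)/def2-SVP in the gas phase.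

Look at C6 and O2 next: at 25% of the stretch of the path in which the bonds change the electronic energy at B3LYP-D3(BJ)/def2-SVP in the gas phase is 20.4 kcal/mol above the minimum at the reactant end of the path, with C6-O2 at 1.92 Å (bond order 0.51). At what point on the stretch has C6-O2 gone through the middle of its change? C6-O2 is half changed at 40% of the stretch of the path in which the bonds change. Back to C6 and O2 for one more look: at 95% of the stretch of the path in which the bonds change the electronic energy at B3LYP-D3(BJ)/def2-SVP in the gas phase is 8.9 kcal/mol below the minimum at the reactant end of the path, with C6-O2 at 1.49 Å (bond order 0.88).

The point at 95% of that stretch is not the path's end: its energy stands 11.4 kcal/mol above the minimum at the product end of the path. The computed step has a -20.3 kcal/mol reaction energy in electronic energy between the minima at the two ends of the path at B3LYP-D3(BJ)/def2-SVP in the gas phase.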